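How do these two molecules join, and what barrier does the step have?

Start with the groups on the reacting atoms in the drawing, `CC(=O)[N-:7][N+:3](C)=[CH2:6].Fc1ccc([C:2]#[CH:8])cc1>>CC(=O)[N:7]1[N:3](C)[CH2:6][C:2](c2ccc(F)cc2)=[CH:8]1`. The step drawn here, read from left to right, is a 1,3-dipolar cycloaddition of an azomethine imine to an alkyne. The azomethine imine carries an acetyl group on N7, the nitrogen with the formal negative charge. N7 is bonded to N3, which bears a methyl group and the formal positive charge. N3 is joined by a double bond to C6, a methylene end bearing two hydrogens. The alkyne is terminal: C8 bears one hydrogen, and C2 bears a phenyl ring with a fluorine at the position opposite its link to C2.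

Two bonds form: C6-C2 forms between the methylene end and the aryl-bearing alkyne carbon, and N7-C8 forms between the acetyl-bearing nitrogen and the alkyne carbon with the hydrogen. C6-N3 drops to a single bond, and C2-C8 drops to a double bond. The product has a new five-membered ring of N7, N3, C6, C2 and C8, with no formal charge on either nitrogen; C2 and C8 are its two alkene carbons, C2 bearing the aryl group and C8 its hydrogen, and C6 is a ring methylene.

On geometries from B3LYP-D3(BJ)/def2-SVP throughout: electronic energies in the gas phase, with barriers from the separated molecules. At M06-2X/def2-TZVP this step's barrier is 14.2 kcal/mol, at ωB97M-V/def2-TZVP 13.6 kcal/mol: a move by -0.6 kcal/mol. Computed alike, 392 steps of its class show a median move of -1.1 kcal/mol; the middle eight tenths reach from -1.6 kcal/mol to -0.5 kcal/mol: this step lies inside that span. Take what M06-2X/def2-TZVP gives for the barrier of a next step computed alike, add the class's median, and the result estimates the ωB97M-V/def2-TZVP barrier within an allowance of 0.6 kcal/mol: it held in eight of ten or more of these steps. With nothing added this step's barriers at M06-2X/def2-TZVP and at ωB97M-V/def2-TZVP lie 0.6 kcal/mol apart; the sum with the median is 13.1 kcal/mol, 0.5 kcal/mol the distance left: within the allowance. This step is one of the 392 steps counted.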